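How far, and which way, is the barrier of this step corrected, and what margin do I keep for a further step like it?

Start with the drawing and the groups on its reacting atoms: `C[Si](C)(C)C[C@@H:2]1[CH:6]=[CH:3][CH2:4][S@:9](=O)[O:5]1>>C[Si](C)(C)C/[CH:2]=[CH:6]/[CH:3]=[CH2:4].O=[S:9]=[O:5]`. The step drawn here, read from left to right, is a retro-hetero-Diels-Alder loss of sulfur dioxide from a sultine to a diene.

The reactant is a six-membered ring of C2, C6, C3, C4, S9 and O5. C2 carries a hydrogen, the ring oxygen O5 and a trimethylsilylmethyl group. Next to C2 stands C6, which is doubly bonded to C3. C4 is a ring methylene between C3 and S9. S9 bears O5 and, outside the ring, a second oxygen joined by a double bond. C2 and S9 are both stereocentres as drawn.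

Two bonds break: C4-S9 breaks and C2-O5 breaks. C3-C6 drops to a single bond. C4-C3 rises to a double bond, and C6-C2 rises to a double bond. O5-S9 rises to a double bond. The new diene has C4 as its methylene end and C2 as the carbon that bears the trimethylsilylmethyl group, and S9 departs with both oxygens as sulfur dioxide.

B3LYP-D3(BJ)/def2-SVP, gas phase, for energies, geometries and harmonic frequencies alike; in this class one molecule passes through the saddle point, and both barriers count from the reactant at its lowest located minimum. At absolute zero the vibrations still hold energy, the zero-point energy; its change up to the saddle point corrects the electronic barrier. -1.5 kcal/mol: that is the correction of this step, whose barrier is 15.5 kcal/mol in electronic energy and 14.0 kcal/mol with zero-point energy. Among 324 steps of this class the correction runs from -1.9 kcal/mol to -1.5 kcal/mol in four cases of five, with -1.7 kcal/mol as its median; the step told here lies at the upper end of that range. An estimate for a further step of the class: its electronic barrier with 1.7 kcal/mol taken off, give or take 0.2 kcal/mol; at least four counted steps in five bear that out. What the median correction gives here, 13.8 kcal/mol, misses the computed 14.0 kcal/mol by 0.2 kcal/mol: inside the margin.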